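The forecaster could see the drawn structures and the bonds that change, along with the level and the medium; it could see no number of the calculation. The reaction as drawn is `C(=O)(CC[c:7]1[cH:5][c:4]2c(OCO2)cc1)NCc1ccc(cc1)-c1cccc(F)c1.F[C:3](F)F>>C(NC(=O)CC[C:7]1[C@@H:5]([C:4]2=C(OCO2)C=C1)[C:3](F)(F)F)c1ccc(cc1)-c1cc(F)ccc1`. What happens here is an attack of a small carbon radical on a ring carbon of a six-membered aromatic ring. In the substrate, C5 carries a hydrogen and sits in the six-membered ring between C4 and C7. C4 bears an oxygen of the fused five-membered dioxole ring, and C7 bears the chain that runs to the amide group. In the product, C5 carries both that hydrogen and the trifluoromethyl group, C5-C3 is a new bond, and C7-C5 and C4-C5 are drawn as single bonds.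

The forecaster reasoned that the trifluoromethyl radical would act as a strongly electrophilic attacker on the ring. The new carbon-carbon bond should largely repay what the ring would give up. The forecaster expected a clearly exothermic step and an early transition state. The forecaster thought that the two oxygens and the alkyl chain would make the ring electron-rich. Donation from the ring into the singly occupied orbital of the radical should then bring the barrier down. The alkyl chain at C7 should also stabilise the spin developing there. The forecaster judged that the groups flanking C5 would hinder the attack only modestly. Attraction between the radical and this large molecule was expected to lower the saddle point further. An early transition state should leave the forming C5-C3 bond long, beyond a normal carbon-carbon single bond. The forecaster pictured the ring carbon with its pyramidalisation only beginning.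

Gas-phase electronic energy is meant, measured from the separated molecules. Both energies and geometries were obtained with a neural network potential, OrbMol v2. For the overall change, the calculation yields a -24.0 kcal/mol reaction energy, between the separated, relaxed molecules of the two sides. The addition itself has a barrier of 2.0 kcal/mol. The blind guess of 1.5 kcal/mol for the barrier turned out 0.5 kcal/mol too low. One starting conformer stands behind the barrier.

The geometry comes next. The two ring bonds at C5 appear in the reactant with C7-C5 of length 1.41 Å at the path's reactant end and C4-C5 at 1.37 Å at the start of the path. The saddle point shows C7-C5 of length 1.43 Å at the saddle and C4-C5 at 1.39 Å at the saddle point. The three bonds at C5 in the product are C7-C5 at 1.52 Å at the product end of the path, C4-C5 at 1.48 Å at the product end and C5-C3 at 1.54 Å at the end of the path. The new carbon-carbon bond spans C5-C3 at 2.21 Å at the saddle. The guess of 2.33 Å for C5-C3 ended up 0.12 Å too long. The potential imitates ωB97M-V/def2-TZVPD. A correction fitted to DFT on related steps raised the energy of the separated reactants by four tenths of a kcal/mol.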